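Student: What exactly is "the barrier" of this step, if several numbers can be quoted for it?

Tutor: Begin with the drawing: `COc1c(cc(cc1OC)Nc1[c:6](nnc(Cl)n1)[Cl:7])OC.C[NH:4]C>>O(c1c(OC)cc(Nc2[c:6](nnc(n2)Cl)[NH+:4](C)C)cc1OC)C.[Cl-:7]`. C6 bears Cl7 and belongs to a ring with three nitrogen atoms. Next to C6 stand one ring nitrogen and the ring carbon that carries the amino link to the trimethoxyphenyl ring. A second chlorine stands on the ring carbon between two ring nitrogens. N4 of the dimethylamine carries two methyl groups and one hydrogen. In the product C6-N4 is a new bond and C6-Cl7 is lost; N4 carries a positive formal charge, and Cl7 stands alone as chloride. As drawn, the step is an attack of a neutral amine on a chlorine-bearing heteroaryl carbon.

What is open? How high does the saddle point stand in bare electronic energy? Where does it stand in free energy? And from which zero is the count made?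

Now, the zero is the isolated molecules, with gas-phase electronic energy, save where noted. The energies and coordinates were produced by a neural network potential named OrbMol v2. The saddle point of this step has a 21.1 kcal/mol barrier in electronic energy above the separate molecules. The barrier rests on a single starting conformer.

Next comes the kind of energy. The treatment of low modes after Grimme gives each vibration an entropy between that of a harmonic oscillator and that of a free rotor, closer to the rotor the softer the vibration, while zero-point energy and enthalpy stay harmonic. The same saddle point carries a 35.2 kcal/mol barrier in free energy (low modes after Grimme, at 298 K and 1 atm) above the isolated molecules. Put beside the first number, in free energy, the barrier counted from the isolated molecules stands 14.1 kcal/mol higher than in electronic energy.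

Then there is the zero. For two partners the count can begin at the separate molecules or at the pair they form on meeting. The second choice brings a 28.9 kcal/mol barrier in electronic energy above the complex of the two partners. Between the two zeros, the electronic barrier is 7.8 kcal/mol higher from the complex of the two partners than from the isolated molecules. In free energy the same choice brings a 30.9 kcal/mol barrier in free energy above the complex of the two partners.

This step has a reaction energy of -15.5 kcal/mol in electronic energy from start to end of the path, with the products together as an ion pair (from the complex, not from the isolated molecules). The potential aims to copy ωB97M-V in def2-TZVPD. A correction fitted to DFT on related steps lowered the energy of the saddle point by three tenths of a kcal/mol.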